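`c1ccc(O[CH2:5][C:1][Cl:3])cc1`

Groups on the reacting atoms, read off the drawing. The reacting carbons are C1 and C5, joined to each other by a single bond. C1 carries chlorine, labelled Cl3, and its other neighbour is C5: two bonded atoms on C1 and no hydrogen. C5 is a methylene carbon: it carries the phenoxy oxygen, H5, a second hydrogen and C1. The phenyl ring, six carbons, hangs on that oxygen, one atom away from C5.

The step as drawn: `c1ccc(O[CH2:5][C:1][Cl:3])cc1>>c1ccc(O/[CH:5]=[CH:1]/[Cl:3])cc1`. As drawn, from left to right, this step is a 1,2-shift of hydrogen in a singlet carbene.

Nothing enters or leaves: reactant and product are isomers, and neither structure carries a formal charge. The atom that moves is H5, which passes between the neighbouring carbons C5 and C1. H5-C5 breaks and H5-C1 forms, in the same step. C5-C1 rises to a double bond. Cl3 is attached to C1 on both sides of the arrow, and the phenoxy oxygen stays on C5, with the ring on it unchanged as drawn.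

New in the product is the carbon-carbon double bond, and each of its carbons now bears one hydrogen: C1 has the former H5 next to Cl3, and C5 has its second hydrogen next to the phenoxy oxygen. The drawing places chlorine and oxygen on opposite sides of that double bond.

Counted from the reactant at its lowest located minimum: electronic energies, gas phase, geometries from B3LYP-D3(BJ)/def2-SVP throughout.

This step's barrier is 10.7 kcal/mol at B3LYP/def2-SVP and 11.9 kcal/mol at B3LYP-D3(BJ)/def2-SVP: it moves by +1.2 kcal/mol. Among the 117 steps of its class computed alike the median move is +0.3 kcal/mol; between 0.0 kcal/mol and +1.3 kcal/mol lie eight of ten: this step lies inside that span. The class's median move, +0.3 kcal/mol, is small: what counts on a next step of this class computed alike is the allowance: the barrier at B3LYP/def2-SVP with the median added came within 1.0 kcal/mol of the barrier at B3LYP-D3(BJ)/def2-SVP in eight of ten or more of these steps. This step's own sum, 11.0 kcal/mol, misses its barrier at B3LYP-D3(BJ)/def2-SVP by 0.9 kcal/mol: within the allowance; without the median added the miss is 1.2 kcal/mol; this step is itself among the 117 steps counted.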